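`[CH:9]#[N+:5][S-:2].C1CC[C:7](=[O:8])C1`

Bonds to make: C9-C7 and S2-O8, in `[CH:9]#[N+:5][S-:2].C1CC[C:7](=[O:8])C1>>C1CC[C:7]2(C1)[CH:9]=[N:5][S:2][O:8]2`. Nothing drawn breaks outright. C7-O8 drops to a single bond, and C9-N5 is drawn triple on the left and double on the right. As drawn, from left to right, this step is a 1,3-dipolar cycloaddition of a nitrile sulfide to a carbonyl group. This way round is computed here as a rival to the other one; whether partners of these two kinds take it in an experiment is not said here.

To keep the names straight, partner A is `[CH:9]#[N+:5][S-:2]`, which bears S2, N5 and C9, and partner B is `[O:8]=[C:7]1CCCC1`, which bears C7 and O8. Now the surroundings of the reacting atoms. C9 carries one hydrogen. S2 is the end atom of partner A, bonded to N5 alone. C7 is the carbonyl carbon, with two ring methylene groups beside it. Closing C9-C7 and S2-O8 ties both ends of partner A to the carbonyl group, so a ring closes through C7. The product has a five-membered ring holding sulfur, nitrogen and oxygen, joined in spiro fashion at one carbon to the carbocycle of the ketone.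

Still open: how far do the new bonds get at the saddle point, which partner hands over charge, what does the bending cost, how high is the climb, and where does the step end?

Geometry comes next. The optimised saddle point has lengths of 1.96 Å for C9-C7 and 2.49 Å for S2-O8 at the transition state. In the new ring the calculation has C9-C7 at 1.52 Å at the product end of the path and S2-O8 at 1.72 Å.

How far has each new bond come? By bond order is meant the Wiberg bond order in the IAO basis, by charge the IAO charge, at B3LYP-D3(BJ)/def2-SVP. Here the bond order of S2-O8 at the transition state, 0.26, is smaller than that of C9-C7, 0.44. Measured against the whole path, C9-C7 has made 45% of its change in bond order at the transition state, and S2-O8 has made 31% of its change in bond order. The two multiple bonds stand at a bond order of 2.08 for C9-N5 and a bond order of 1.53 for C7-O8. Where does that put the saddle point between the two ends? The transition state is early, and the path runs in one stage.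

Which partner gives electrons? The frontier orbitals offer a gap of 5.7 eV from the HOMO of partner A to the LUMO of partner B at B3LYP-D3(BJ)/def2-SVP and a gap of 5.9 eV from the HOMO of partner B to the LUMO of partner A at B3LYP-D3(BJ)/def2-SVP. As for the charge itself, partner A has given up 0.18 e of charge at the transition state, and partner B has taken up 0.18 e of charge at the transition state.

How high is the climb? Energies are given in electronic energy at ωB97M-V/def2-TZVP//B3LYP-D3(BJ)/def2-SVP in the gas phase, unless something else is named, and a barrier is counted from the complex of the two partners. The step has a barrier in electronic energy above the complex of the two partners at ωB97M-V/def2-TZVP//B3LYP-D3(BJ)/def2-SVP in the gas phase that comes to 26.6 kcal/mol.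

What does it cost to bend each partner into shape, and what comes back once they interact? The 20.1 kcal/mol of electronic energy to distort partner A, the 14.3 kcal/mol of electronic energy to distort partner B and the electronic interaction energy of -15.6 kcal/mol between them add up to the barrier of 18.8 kcal/mol in electronic energy above the separated molecules at B3LYP-D3(BJ)/def2-SVP in the gas phase.

And where does the step end? It comes out with a reaction energy in electronic energy between the minima at the two ends of the path at ωB97M-V/def2-TZVP//B3LYP-D3(BJ)/def2-SVP in the gas phase that comes to -21.1 kcal/mol.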